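`C1CC(/[CH:7]=[CH:4]\[CH2:3][SiH3:8])C1`

Start with what hangs on the reacting atoms. Silicon, Si8, carries three hydrogens and is bonded to one carbon, C3, a methylene group. C3 is joined to C4, and C4 is double-bonded to C7. C4 and C7 each carry one hydrogen, and C7 also carries a cyclobutyl group through one of its ring carbons. On the double bond, C3 and that ring carbon are drawn on the same side, so this is a cis alkene. The starting material is `[SiH3]C/C=C\C1CCC1`, and with its atoms labelled it is `C1CC(/[CH:7]=[CH:4]\[CH2:3][SiH3:8])C1`. The cyclobutane is a ring of four carbons with no further substituent. The molecule has no heteroatom besides silicon and no formal charge.

Written as one line, the whole change is `C1CC(/[CH:7]=[CH:4]\[CH2:3][SiH3:8])C1>>C1CC([C@@H:7]([SiH3:8])[CH:4]=[CH2:3])C1`. The silyl group moves from one end of the chain C3, C4, C7 to the other. Si8-C7 forms as a new bond and Si8-C3 breaks. In the same step, C3-C4 rises to a double bond and C4-C7 drops to a single bond. Nothing enters or leaves, so starting material and product are isomers.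

The product is `[CH2:3]=[CH:4][C@H:7]([SiH3:8])C1CCC1`. Silicon, with its three hydrogens, now sits on C7. C7 keeps its hydrogen and its cyclobutyl group, and its fourth group is the vinyl group made up of C4 and C3. That gives C7 four different groups, and the product is drawn with one configuration at this centre. C3 is now the methylene end of the vinyl group, with two hydrogens, and C4 keeps its one hydrogen. The cyclobutane ring comes through as drawn, still attached to C7.

A card of this reaction's class is counted over 33 reactions that we have computed ourselves, each with a path that joins its two ends; each is, as drawn, a 1,3-silyl shift of an allylsilane; all of them start from an (E)- or (Z)-3-substituted allylsilane with three hydrogens on silicon, an (E)-3-substituted allyldimethylsilane, or an (E)-crotylsilane with two hydrogens and an aryl or tert-butyl group on silicon; the card was counted without this reaction, of which the same holds. Energies are electronic energies at ωB97M-V/def2-TZVP//B3LYP-D3(BJ)/def2-SVP in the gas phase; a barrier counts from the minimum at the reactant end of the path. From 45.4 kcal/mol to 49.9 kcal/mol run the middle eight tenths of the card's barriers; their median, 47.1 kcal/mol, is what the card estimates for this reaction. As an estimate for a member left out, the median of the others has a mean absolute error of 1.8 kcal/mol; for 76% of the members it lies within two kcal/mol. Computed for this reaction itself, the barrier is 49.3 kcal/mol. This barrier lies inside the span in which eight of ten of the card's barriers lie. The estimate came out 2.2 kcal/mol too low, a miss about as large as the card's mean error of 1.8 kcal/mol. At the saddle point, Si8-C7: between 2.29 Å and 2.40 Å in eight of ten of the card's reactions, 2.36 Å in their median, which is the estimate, 2.35 Å in the calculation, 0.01 Å apart; Si8-C3: between 2.33 Å and 2.49 Å in eight of ten of the card's reactions, 2.37 Å in their median, which is the estimate, 2.35 Å in the calculation, 0.02 Å apart. As judged by how far its bonds have changed, the saddle point is central.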